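`CC[C:9](C(=[OH+])[C:4](F)=[CH2:7])=[CH2:5]`

Which bonds change between the labelled atoms of this cation, and what barrier does the calculation give for the step? A fluorine stands on C4, an ethyl group on C9, and between these two carbons lies a central carbon bearing the protonated carbonyl oxygen: `CC[C:9](C(=[OH+])[C:4](F)=[CH2:7])=[CH2:5]>>CC[C:9]1=C(O)[C+:4](F)[CH2:7][CH2:5]1`. The step drawn here, read from left to right, is a Nazarov cyclisation. The reactant is an open chain of five carbons, running from the methylene end C7 through C4, the central carbon and C9 to the methylene end C5. C4 is doubly bonded to C7, and C9 is doubly bonded to C5, so one carbon-carbon double bond flanks the central carbon on each side. The central carbon has a double bond to oxygen, and that oxygen bears one hydrogen and the formal positive charge. C7 and C5 each carry two hydrogens and no other substituent. Across the step the two methylene ends join: C7-C5 is the new bond. C7-C4 drops to a single bond, and C9-C5 drops to a single bond. The product `CC[C:9]1=C(O)[C+:4](F)[CH2:7][CH2:5]1` holds a five-membered ring of C4, C7, C5, C9 and the central carbon. In it C4 bears the fluorine and the formal positive charge, the central carbon bears a neutral hydroxyl group, and a new ring double bond joins the central carbon to C9, which keeps its ethyl group. Both sides of the arrow carry one positive charge and the same atoms. Gas phase, electronic energies, barriers from the reactant at its lowest located minimum; the geometries come from B3LYP-D3(BJ)/def2-SVP. Between M06-2X/def2-TZVP and ωB97M-V/def2-TZVP this step's barrier moves by -0.8 kcal/mol: from 15.8 kcal/mol to 15.0 kcal/mol. The 130 steps of its class computed alike show -0.7 kcal/mol in the median for that change, eight of ten between -1.4 kcal/mol and -0.2 kcal/mol: this step lies inside that span. What to allow for on a next step of this class computed alike: 0.7 kcal/mol around the barrier at M06-2X/def2-TZVP with the class's median added, as in eight of ten or more of these steps. This step's own sum, 15.1 kcal/mol, misses its barrier at ωB97M-V/def2-TZVP by 0.1 kcal/mol: within the allowance; without the median added the miss is 0.8 kcal/mol; this step is one of the 130 steps counted.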